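Take the drawing at its word and no further: `CC/[N:3]=[CH:2]/[C:7]1=[C:4]([CH3:9])CCCC1>>CC[NH:3]/[CH:2]=[C:7]1/CCCC[C:4]1=[CH2:9]`. What sits next to the atoms that react? C9 is a methyl carbon on the ring atom C4, and H9 is one of its hydrogens. C4 is doubly bonded to C7, and C7 carries C2. C2 is doubly bonded to N3, which bears the ethyl group. C4 and C7 are ring atoms. The ring as drawn has six members.

Which bonds have to change? H9-C9 breaks and H9-N3 forms. In the drawn structures, C9-C4 rises to a double bond, C4-C7 drops to a single bond, C7-C2 rises to a double bond and C2-N3 drops to a single bond. As drawn, from left to right, this step is a [1,5] sigmatropic shift of hydrogen from a methyl group, cis to the imine carbon and facing the lone pair of nitrogen, to the nitrogen of a 1-azadiene, giving a dienamine.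

From these structures one would expect a hydrogen handed over in a single concerted motion, with no intermediate on the way. The forecaster reasoned that the breaking at C9 and the forming at N3 would proceed together. The forecaster argued that the step should be uphill, since an enamine should be less stable than its imine and an exocyclic methylene less stable than a tetrasubstituted ring double bond. An uphill step should push the transition state toward the product side and leave it late. The forecaster reasoned that the same uphill character would raise the barrier and that the nitrogen terminus would lower it again.

Now the path itself, and nothing taken on trust. What follows is electronic energy at B3LYP-D3(BJ)/def2-SVP in the gas phase, with each barrier counted from the minimum at the reactant end of the path, wherever nothing else is named. The charges are IAO charges and the bond orders are of Wiberg's kind, in the IAO basis.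

How far away is N3 from H9, and how firmly does C9 hold that hydrogen? At 6% of the stretch of the path in which the bonds change, the electronic energy at B3LYP-D3(BJ)/def2-SVP in the gas phase is 11.1 kcal/mol above the minimum at the reactant end of the path, with H9-N3 at 1.91 Å (bond order 0.06), H9-C9 at 1.10 Å (0.88).

Where does the transition state lie? The transition state lies at 47% of the stretch of the path in which the bonds change. The blind forecast that the transition state would be late does not hold: judged by how far the bond changes have come at the transition state, 52% on average (under 40% early, over 60% late), the transition state is central; the per cent of the stretch says where it lies on the way, which is another measure.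

How high is the barrier that H9 has to cross? The calculation gives a barrier of 30.9 kcal/mol at ωB97M-V/def2-TZVP//B3LYP-D3(BJ)/def2-SVP in the gas phase, in electronic energy, above the minimum at the reactant end of the path. Beside it stands a barrier of 26.5 kcal/mol at B3LYP-D3(BJ)/def2-SVP in the gas phase, in electronic energy, above the minimum at the reactant end of the path. The blind forecast of 32.0 kcal/mol for the barrier in electronic energy above the minimum at the reactant end of the path at B3LYP-D3(BJ)/def2-SVP in the gas phase came out 5.5 kcal/mol too high.

Does anything interrupt the climb between the two ends of the path? The blind forecast that the path would run in one stage holds: the path runs in one stage.

Do H9-C9 and H9-N3 change together, or one after the other? At the transition state, H9-C9 and H9-N3 are about equally far along. H9-C9 is half changed at 45% of the stretch of the path in which the bonds change, and H9-N3 is half changed at 47% of that stretch. The blind forecast that the two bonds would change together along the path is left without a verdict here.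

What do H9-N3 and H9-C9 look like just beyond the transition state? At 50% of the stretch of the path in which the bonds change, the electronic energy at B3LYP-D3(BJ)/def2-SVP in the gas phase is 26.2 kcal/mol above the minimum at the reactant end of the path, with H9-N3 at 1.26 Å (bond order 0.51), H9-C9 at 1.45 Å (0.38).

From the point at 50% of that stretch the energy has 23.1 kcal/mol yet to fall to the minimum at the product end of the path. The calculation puts the step at a reaction energy of 3.1 kcal/mol at B3LYP-D3(BJ)/def2-SVP in the gas phase, in electronic energy, between the minima at the two ends of the path.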